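Notes to self on the hydroxyguanidine plus enamine fork. What the three channels share comes first. The reactants are the same every time: `N[C:2](N)=[N:4]O`, with a double bond drawn between C2 and N4, and `C/[CH:7]=[CH:9]\N`, with a double bond drawn between C7 and C9. C2 carries two amino groups, N4 carries the hydroxyl group, C7 carries the methyl group and C9 carries an amino group. In every channel the two double bonds sit side by side, two new bonds form, and the product is one molecule with a four-membered ring. C9-C7 drops to a single bond and C2-N4 drops to a single bond in all three. The reacting atoms form a ring of four atoms at each transition state.

Now the fork. In channel 2 the methyl-bearing carbon goes to carbon: C7-C2 forms and C9-N4 forms, giving `C[C@@H:7]1[C:2](N)(N)[N:4](O)[C@@H:9]1N`. In channel 1 the pairing is turned round: C9-C2 forms and C7-N4 forms, giving `C[CH:7]1[N:4](O)[C:2](N)(N)[CH:9]1N`. Channel 3 makes the same two bonds as channel 1 and breaks the same π bonds, and its product is drawn with defined stereocentres at C7 and C9: `C[C@@H:7]1[N:4](O)[C:2](N)(N)[C@@H:9]1N`. The previous drawing leaves those centres unmarked, so it does not tell whether the products of these two channels differ. The reaction gives both enantiomers, and the hand drawn cannot explain any gap between the channels' numbers. Questions to keep open: how far has each new bond come at each saddle point, how evenly do the two share the change, and how high does each barrier stand?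

A definition is needed for this: by bond order is meant the Wiberg bond order in the IAO basis, at B3LYP-D3(BJ)/def2-SVP on the data set's geometries.

Channel 2. On the carbon-carbon bond, C7-C2 has made 56% of its change in bond order at the transition state of channel 2, and on the carbon-nitrogen bond, C9-N4 has made 17% of its change in bond order. For the pair, the two forming bonds have made 37% of their change in bond order on average.

Channel 1. Here C9-C2 has made 49% of its change in bond order at the transition state of channel 1, and C7-N4 has made 36% of its change in bond order. For the pair, the two forming bonds have made 43% of their change in bond order on average.

Channel 3. Here C9-C2 has made 46% of its change in bond order at the transition state of channel 3, and C7-N4 has made 41% of its change in bond order. For the pair, the two forming bonds have made 43% of their change in bond order on average.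

Now the energies, and the convention to remember: barriers are counted from the separate reactants, each as the data set optimised it on its own; unless something else is named they are given in electronic energy, in the gas phase, at B3LYP-D3/TZVP. The energies are the RGD1 data set's own, at B3LYP-D3/TZVP; the set assigned each saddle point to its reaction with a trained classifier and reports no path followed from any of them at a DFT level; bond orders and charges are ours, at B3LYP-D3(BJ)/def2-SVP on the data set's geometries.

All three barriers in one line, in rising order of the barrier in electronic energy at B3LYP-D3/TZVP in the gas phase (above the separate reactants, each as the data set optimised it on its own): channel 2, 52.9 kcal/mol; channel 3, 62.0 kcal/mol; channel 1, 64.4 kcal/mol. The verdict from the computed barriers: channel 2 has the smallest barrier of the channels told here. For the gap between the two regiochemistries, the barrier in electronic energy at B3LYP-D3/TZVP in the gas phase (above the separate reactants, each as the data set optimised it on its own) of channel 2 lies 11.5 kcal/mol below that of channel 1. The two channels that make the same bonds are set against channel 2 separately, and for the one drawn with stereo marks the barrier in electronic energy at B3LYP-D3/TZVP in the gas phase (above the separate reactants, each as the data set optimised it on its own) of channel 3 lies 9.1 kcal/mol above that of channel 2.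

Do the products tell the channels apart as well? The calculation lists them in rising order of the reaction energy in electronic energy at B3LYP-D3/TZVP in the gas phase (between the molecules of the two sides, each as the data set optimised it on its own): channel 2, 4.8 kcal/mol; channel 1, 7.9 kcal/mol, and channel 3, 7.9 kcal/mol, about the same.

What sets the saddle points apart? One question at a time. Which new bond has come further in channel 2? C7-C2 is further along than C9-N4 at the transition state of channel 2. Where does each transition state sit between reactants and product? The transition state of channel 2 is early; the transition state of channel 1 is central, and the transition state of channel 3 is central. How evenly do the changing bonds share the change? The three line up in rising order of the synchronicity at the transition state: channel 2, 0.47; channel 1, 0.85; channel 3, 0.94.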